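The bonds at stake stand in `COC(=O)[C:8](C#N)=[N+:2]=[N-:4].NC(=O)[CH:7]=[CH2:1]>>COC(=O)[C@:8]1(C#N)[N:2]=[N:4][CH2:1][C@H:7]1C(N)=O`: C8-C7 forms, N4-C1 forms, C8-N2 drops to a single bond, and C7-C1 drops to a single bond. No bond breaks outright and nothing leaves: every atom of the two starting molecules is still there in the product.

Take the left side one molecule at a time. The diazo compound `COC(=O)[C:8](C#N)=[N+:2]=[N-:4]` has its carbon C8 carrying the ester group and the cyano group. C8 is tied to the nitrogen N2, which bears the formal plus charge, and N2 is tied to the end nitrogen N4, which bears the formal minus charge. The other molecule is acrylamide, `[CH2:1]=[CH:7]C(N)=O`. Its carbon-carbon double bond runs between C7, which carries the amide group and one hydrogen, and C1, the methylene end.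

Now read the connections across. C8 joins C7, and N4 joins C1. The two carbons that carry groups therefore end up as neighbours, and the methylene carbon C1 stands between C7 and N4. The product `COC(=O)[C@:8]1(C#N)[N:2]=[N:4][CH2:1][C@H:7]1C(N)=O` is a five-membered ring made of C8, N2, N4, C1 and C7. The formal charges are gone from it, and N2 and N4 are linked by a double bond. C8 now has four different groups on it: the ester group, the cyano group, N2 and C7. C7 and C8 are both drawn as stereocentres.

In the calculation C8-C7 forms and N4-C1 forms in the same step. At the saddle point of that step the reacting atoms form a ring of five atoms. How high is that saddle point?

No structure was relaxed in a solvent: each number there rests on single points at the gas-phase geometries and is set against the gas phase; energies are electronic, at B3LYP-D3(BJ)/def2-SVP, the barrier counted from the complex of the two partners; 0.5 kcal/mol or less counts as about the same. The calculation gives this step a barrier of 23.3 kcal/mol in the gas phase. With the conductor-like model, acetonitrile lowers the barrier by 1.3 kcal/mol; toluene lowers it by 0.7 kcal/mol. With SMD, acetonitrile lowers the barrier by 2.1 kcal/mol; toluene lowers it by 1.0 kcal/mol. For acetonitrile SMD leaves the barrier 0.8 kcal/mol below the conductor-like model's, the larger of the two gaps between the models. By charge is meant the IAO charge.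

The labelled atoms are the diazo carbon C8, its two nitrogens N2 and N4, and the two alkene carbons C7 and C1: at them C8-C7 forms, N4-C1 forms, C8-N2 drops to a single bond and C7-C1 drops to a single bond, while N2-N4 is drawn double on both sides. The labelled atoms bear 0.24 e less charge, whatever its sign, at the transition state than at the reactant end of the path. In every 100 steps computed alike whose labelled atoms bear over 0.10 e less charge, signs aside, at the transition state, acetonitrile in the conductor-like model lowers the barrier in 31, raises it in 33 and leaves it about the same in 36: this step belongs to the 31 with the lower barrier; in SMD acetonitrile lowers this step's barrier.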